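`COC(=O)OC[C:4](C)=[O+:9][BH3-:7]`

A methyl group and a methylene group sit on the carbonyl carbon C4 in the reaction `COC(=O)OC[C:4](C)=[O+:9][BH3-:7]>>COC(=O)OC[C@H:4](C)[O:9][BH2:7]`. As drawn, from left to right, this step is a hydride shift from boron to carbon in the Lewis adduct of a borane and a carbonyl compound. The methylene group bears an oxygen that links it to a carbonate carbon, and this carbon also carries a doubly bonded oxygen and a methoxy group. The reactant is a ketone bound to borane through its carbonyl oxygen O9, which is joined to C4 by a double bond and to B7 by a single bond and carries a formal positive charge. B7 holds three hydrogens, H7 among them, and a formal negative charge. H7 passes from B7 to C4: the H7-C4 bond forms, the B7-H7 bond breaks, and C4-O9 drops to a single bond. The product is an alkoxyborane with no formal charges, in which O9 links C4 to B7 through single bonds and B7 holds two hydrogens. C4 carries four different groups in the product, namely the former H7, the methyl group, the methylene group and O9, and it is drawn as a stereocentre of one configuration.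

The structures are the gas-phase ones throughout, and a solvent model is laid on them in single-point calculations; all barriers rest on electronic energies from B3LYP-D3(BJ)/def2-SVP; a barrier is counted from the reactant at its lowest located minimum. This step's barrier stands at 16.6 kcal/mol in the gas phase and at 19.0 kcal/mol in a conductor-like polarizable continuum model of acetonitrile, a shift of +2.4 kcal/mol with the change of medium. Across the 257 steps counted in this class, this change of medium moves the barrier by +2.8 kcal/mol in the median; +2.0 kcal/mol to +3.4 kcal/mol covers eight of ten steps; this step, itself counted, lies within that span. As for a further step of this class, its barrier in the gas phase plus 2.8 kcal/mol stands for the one in the conductor-like model of acetonitrile, the margin being 0.8 kcal/mol, the span's greatest distance from the median; what the margin covers is the shift's spread among the counted steps, not a model's error. This step's barrier by the rule is 16.6 kcal/mol plus 2.8 kcal/mol, which is 19.4 kcal/mol; in the conductor-like model of acetonitrile the calculation finds 19.0 kcal/mol, a distance of 0.4 kcal/mol, inside the margin; with nothing added the gap would be 2.4 kcal/mol.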